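The hydrogen member: `O=c1o[cH:8][cH:7][cH:2][c:4]1C(F)(F)F.[CH:5]#[CH:1]>>O=C1O[C@H:8]2[CH:7]=[CH:2][C@:4]1(C(F)(F)F)[CH:5]=[CH:1]2`

The oxazol-2-yl member: `O=c1o[cH:8][cH:7][cH:2][c:4]1C(F)(F)F.c1coc([C:1]#[CH:5])n1>>O=C1O[C@@H:8]2[CH:7]=[CH:2][C@@:4]1(C(F)(F)F)[CH:5]=[C:1]2c1ncco1`

One class holds both reactions shown: taken from left to right as drawn, either one is a Diels-Alder reaction of a 2-pyrone with an alkyne.

Both reactions start from the same pyrone, with its trifluoromethyl group on C4 and a hydrogen on C8, the ring carbon bonded to the ring oxygen. Both left-hand sides pair this ring with an alkyne whose triple-bonded carbons are C5 and C1, and C5 carries a hydrogen in each. Each right-hand side is one bicyclic molecule, with three bridges of two atoms each between two bridgehead carbons. Those bridgeheads are C4 and C8. One bridge is C7 and C2, another is C5 and C1, and the third is the ring oxygen plus the carbonyl carbon.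

Two new bonds, C4-C5 and C8-C1, stand on the right in both members. No pair of bonded atoms comes apart. Reading the pyrone ring with double bonds at C7-C8 and C4-C2, these two each drop to a single bond, C2-C7 rises to a double bond, and C5-C1 is triple on the left and double on the right.

The one change between the members is the group on C1: a hydrogen in the hydrogen member, and in the oxazol-2-yl member an oxazol-2-yl ring, joined through the ring carbon between its oxygen and nitrogen. On the left-hand side this group sits directly on C1, a triple-bonded carbon. On the right-hand side it sits on that same atom, now a double-bonded carbon that carries the new C8-C1 bond.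

A difference of 1.0 kcal/mol or less is too close to call; above that, the lower reaction energy is the more negative or less positive one; both reaction energies are defined alike: the difference between the separate, relaxed molecules of the two sides, with the left-hand side subtracted; neither the kind of energy nor the medium changes: each number is an electronic reaction energy in the gas phase; the four numbers rest on the structures optimised at B3LYP-D3(BJ)/def2-SVP.

The hydrogen member's reaction energy at B3LYP/def2-SVP amounts to -31.8 kcal/mol, the oxazol-2-yl member's to -35.0 kcal/mol; the oxazol-2-yl member's reaction energy is the lower of the two, by 3.2 kcal/mol.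

For the reaction energy at B3LYP-D3(BJ)/def2-SVP the calculation returns -38.8 kcal/mol for the hydrogen member and -43.9 kcal/mol for the oxazol-2-yl member; the two differ by 5.1 kcal/mol, with the oxazol-2-yl member the lower.

The oxazol-2-yl member's reaction energy less the hydrogen member's equals the energy of an exchange on paper, in which the oxazol-2-yl member's reaction runs forwards and the hydrogen member's backwards.

From B3LYP/def2-SVP to B3LYP-D3(BJ)/def2-SVP, -7.0 kcal/mol is the shift of the hydrogen member's reaction energy and -8.9 kcal/mol that of the oxazol-2-yl member's; the difference between the two changes by 1.9 kcal/mol, from -3.2 kcal/mol to -5.1 kcal/mol.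

In this class, where 533 pairs of 315 reactions are counted, one reaction energy shifts by 8.9 kcal/mol and a pair's difference by 1.1 kcal/mol (median sizes); in eight pairs out of ten the difference changes by 2.3 kcal/mol at most; of 419 pairs with a lower member at B3LYP/def2-SVP, that member is still the lower at B3LYP-D3(BJ)/def2-SVP in 364, the other one in 4, and the call is too close in 51; that count includes this pair.

In the case of one more pair from this class, the difference at B3LYP-D3(BJ)/def2-SVP can be put equal to the one at B3LYP/def2-SVP, a rule that is off by 2.3 kcal/mol or less eight times out of ten; the ranking is kept in 364 of 419 ranked pairs; single reaction energies are shifted at least twice as much, 8.9 kcal/mol against 1.1 kcal/mol in the median; the counts compare one setting with the other and give no verdict on either level.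

For this pair the rule is off by 1.9 kcal/mol, a miss within the 2.3 kcal/mol that covers eight pairs in ten; at B3LYP/def2-SVP as at B3LYP-D3(BJ)/def2-SVP, the lower reaction energy belongs to the oxazol-2-yl member.

How often such an estimate holds was counted on some computed cases of the class; for further cases it may hold less often.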